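`CCC[C:7](=[O:4])[CH:2]=[C:5]=[O:3].FC(F)(F)[CH:1]=[O:8]>>CCC[C:7]1=[CH:2][C:5](=[O:3])[O:8][C@@H:1](C(F)(F)F)[O:4]1`

`CCC[C:7](=[O:4])[CH:2]=[C:5]=[O:3].[CH2:1]=[O:8]>>CCC[C:7]1=[CH:2][C:5](=[O:3])[O:8][CH2:1][O:4]1`

The two reactions shown share their class: either one, taken from left to right as drawn, is a [4+2] cycloaddition of an alpha-oxoketene with a carbonyl compound to a 1,3-dioxin-4-one.

One group is swapped: the trifluoromethyl member has a trifluoromethyl group on C1, and the hydrogen member has a hydrogen atom in that position. The left-hand side of each reaction holds two separate molecules. One is the alpha-oxoketene, the same in both members: C7 carries the ketone oxygen O4 and is joined to C2, and C2 is double-bonded to C5, which is double-bonded to O3. The other is the carbonyl compound, with C1 double-bonded to O8. The right-hand side of each reaction is a single molecule with a six-membered ring. Its ring atoms, in sequence, are O4, C1, O8, C5, C2 and C7. What the right-hand side has and the left-hand side lacks, in both members, is the new bond O4-C1 and the new bond C5-O8, and these close the ring. C7-C2 rises to a double bond. O4-C7, C2-C5 and C1-O8 each drop to a single bond. No link between two atoms is gone outright. The changed group sits on C1 on both sides, directly on an atom whose bonds change: the carbonyl carbon on the left-hand side, and the ring carbon between O4 and O8 on the right-hand side.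

The four reaction energies are electronic energies, computed for the gas phase; both reaction energies are defined alike: the difference between the separate, relaxed molecules of the two sides, with the left-hand side subtracted; reaction energies are ranked with their signs, the more negative being the lower, and not ranked at 1.0 kcal/mol or less apart; the same structures, those optimised at B3LYP-D3(BJ)/def2-SVP, are used at both levels.

At B3LYP-D3(BJ)/def2-SVP, -36.9 kcal/mol is computed as the reaction energy of the trifluoromethyl member, -36.9 kcal/mol as that of the hydrogen member: to the tenth the two values agree, too close to call.

The reaction energies at B3LYP-D3(BJ)/def2-TZVP are -27.0 kcal/mol (the trifluoromethyl member) and -30.4 kcal/mol (the hydrogen member): the hydrogen member is lower in reaction energy by 3.4 kcal/mol.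

The hydrogen member's reaction energy less the trifluoromethyl member's equals the energy of an exchange on paper, in which the hydrogen member's reaction runs forwards and the trifluoromethyl member's backwards.

The shifts from B3LYP-D3(BJ)/def2-SVP to B3LYP-D3(BJ)/def2-TZVP are +9.9 kcal/mol (the trifluoromethyl member) and +6.5 kcal/mol (the hydrogen member); the difference reads 0.0 kcal/mol at B3LYP-D3(BJ)/def2-SVP and -3.4 kcal/mol at B3LYP-D3(BJ)/def2-TZVP and so changes by 3.4 kcal/mol.

For this class the count runs over 824 pairs, which draw on 468 reactions: the median sizes are 7.5 kcal/mol for the shift of a reaction energy and 0.5 kcal/mol for the change of a difference; in eight pairs out of ten the change stays at 1.0 kcal/mol or less; a lower member is named at B3LYP-D3(BJ)/def2-SVP in 551 pairs; at B3LYP-D3(BJ)/def2-TZVP that member stays lower in 502, gives way in none, and the call is too close in 49; this pair was itself counted.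

If a further pair from the class is to be judged, take the difference at B3LYP-D3(BJ)/def2-TZVP to be its value at B3LYP-D3(BJ)/def2-SVP: within 1.0 kcal/mol of that value eight times out of ten; the lower member stays the lower in 502 of 551 pairs that can be ranked; the 0.5 kcal/mol of a difference compares with 7.5 kcal/mol for a reaction energy on its own: at least double; the 1.0 kcal/mol reflects how the differences scatter, not how accurate either level is.

For this pair the rule is off by 3.4 kcal/mol, a miss outside the 1.0 kcal/mol that covers eight pairs in ten; at B3LYP-D3(BJ)/def2-SVP no lower member can be named, while at B3LYP-D3(BJ)/def2-TZVP the hydrogen member lies lower.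

How often such an estimate holds was counted on some computed cases of the class; for further cases it may hold less often.

On the same geometries the more reliable ωB97M-V/def2-TZVP gives reaction energies of -33.4 kcal/mol for the trifluoromethyl member and -35.9 kcal/mol for the hydrogen member.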